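Which bonds have to be made and broken in `c1coc(-[c:6]2[n:3][n:11][cH:8][n:9][n:1]2)n1.[CH:2]#[CH:10]>>c1coc([C@@:6]23[N:3]=[N:11][C@@H:8]([N:9]=[N:1]2)[CH:2]=[CH:10]3)n1`, and between which labelled atoms?

As drawn, from left to right, this step is a Diels-Alder reaction of an azine with an alkyne.

Two bonds form, C8-C2 and C6-C10, and none breaks outright. The azine is a tetrazine, a six-membered ring of four nitrogens and two carbons. Its carbons, C6 and C8, stand opposite each other: C6 is bonded to N3 and N1 and carries an oxazole ring, attached through the oxazole carbon between oxygen and nitrogen, and C8 is bonded to N11 and N9 and carries a hydrogen. The alkyne is ethyne, with one hydrogen on each of C2 and C10. N3-C6, N1-C6, C8-N11 and C8-N9 each drop to a single bond, N11-N3 and N9-N1 each rise to a double bond, and C2-C10 drops to a double bond. The product is bicyclic: C6 and C8 are its bridgeheads, joined by three two-atom bridges, N3 with N11, N1 with N9, and C10 with C2.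

A barrier is counted from the separated molecules; the structures are the gas-phase ones throughout, and a solvent model is laid on them in single-point calculations; all barriers rest on electronic energies from B3LYP-D3(BJ)/def2-SVP. This step's barrier stands at 16.2 kcal/mol in a conductor-like polarizable continuum model of acetonitrile and at 17.8 kcal/mol in the SMD (solvation model based on density) continuum model of acetonitrile, a shift of +1.6 kcal/mol with the change of model. Looking at all 57 counted steps of this class, the shift of the barrier has +2.0 kcal/mol as its median and +1.4 kcal/mol to +2.5 kcal/mol as the span of eight in ten; this step belongs to those counted and lies within that span. As for a further step of this class, its barrier in the conductor-like model of acetonitrile plus 2.0 kcal/mol stands for the one in the SMD model of acetonitrile, the margin being 0.6 kcal/mol, the farthest that the span runs from its median; the margin tells how well the one model's barrier can stand in for the other's, nothing on either model's accuracy. This step's barrier by the rule is 16.2 kcal/mol plus 2.0 kcal/mol, which is 18.2 kcal/mol; the calculation in the SMD model of acetonitrile gives 17.8 kcal/mol; the two lie 0.4 kcal/mol apart, inside the margin; with nothing added the gap would be 1.6 kcal/mol.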